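`O=[C:8]=[N:6][CH:2](O)O`

Which bonds change in this step, and what barrier does it have?

Begin with the ring of four reacting atoms at the saddle point, C2, N6, C8 and H2, in which the bonds change: `O=[C:8]=[N:6][CH:2](O)O>>O=[CH:8][N:6]=[C:2](O)O`. The bonds that change in this step: a carbon-hydrogen bond forms, a carbon-hydrogen bond breaks, a carbon-nitrogen single bond becomes a double bond and a carbon-nitrogen double bond becomes a single bond; the members of its class, steps that start from one molecule, drawn from two public data sets and recomputed here, share this pattern. In the steps of one class the same bonds change and the same ones share an atom; the members have at most 8 non-hydrogen atoms.

Now take the reactant atom by atom. It is an isocyanate with one substituent on nitrogen, the carbon atom C2. C2 has four single bonds: to N6, to H2 and to the oxygen atoms of two hydroxyl groups. N6 is joined to C2 by a single bond and to C8 by a double bond. C8 bears no hydrogen and has two double bonds, one to N6 and one to the terminal oxygen atom.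

In the step, C2-H2 breaks and the new bond C8-H2 forms. C2-N6 rises to a double bond, and N6-C8 drops to a single bond. What is new in the product is a formyl group on N6, with the former H2 on C8, and a double bond from N6 to C2, which now bears the two hydroxyl groups alone.

Measured from the minimum at the reactant end of the path, the two barriers share one level, B3LYP-D3(BJ)/def2-SVP in the gas phase, which also gave geometries and harmonic frequencies; in this class one molecule passes through the saddle point. At absolute zero the vibrations still hold energy, the zero-point energy; its change up to the saddle point corrects the electronic barrier. The electronic barrier of this step, 55.7 kcal/mol, becomes 52.5 kcal/mol with zero-point energy: the correction amounts to -3.2 kcal/mol. 46 steps counted for the class: a median correction of -3.9 kcal/mol, four in five between -4.9 kcal/mol and -3.4 kcal/mol; this step's correction lies over that range. To estimate a further step of this class, take 3.9 kcal/mol off its electronic barrier and expect to be within 1.0 kcal/mol, as for at least four in five counted steps. The rule's answer for this step is 51.8 kcal/mol, the calculated barrier 52.5 kcal/mol; they part by 0.7 kcal/mol: inside the margin; the margin is the greater distance from the median to an end of the range, so a step past the end nearer the median may still fall inside it.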